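Let us begin with the bonds that have to be made and broken, all of them in this drawing: `C[C:8]#[N+:9][S-:7].C1C[C:6](=[O:5])CCO1>>C[C:8]1=[N:9][S:7][O:5][C:6]12CCOCC2`. Two new bonds form, C8-C6 and S7-O5. Nothing is cut outright, yet two bonds give up order: C6-O5 drops to a single bond, and C8-N9 goes from the triple bond on the left to the double bond on the right. Let us read the atoms again. On the left, N9 carries the positive formal charge and S7 the negative one, and C6 is the carbonyl carbon of a six-membered ring that holds one ring oxygen. On the right those charges are gone, and C8, N9, S7, O5 and C6 make up a new five-membered ring, with C6 shared between that ring and the six-membered one.

The step drawn here, read from left to right, is a 1,3-dipolar cycloaddition of a nitrile sulfide to a carbonyl group. This way round is one of two ways in which these two partners could add; calculation alone does not settle which way such partners take in an experiment.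

What we want on the board now is a barrier for this step and a reaction energy beside it. The saddle point and the minima on both sides are optimised at B3LYP-D3(BJ)/def2-SVP, and each further level we take up is a single point on those geometries. How high is the barrier at the geometry's own level? And what becomes of that number when we change the functional, or the basis set?

Here the level is B3LYP-D3(BJ)/def2-SVP in the gas phase, energies are told in electronic energy and a barrier is measured from the separated molecules, save where something else is named. The step as drawn carries a 17.4 kcal/mol barrier at B3LYP-D3(BJ)/def2-SVP in the gas phase, in electronic energy, above the separated molecules. Beside it the calculation places a -14.1 kcal/mol reaction energy at B3LYP-D3(BJ)/def2-SVP in the gas phase, in electronic energy, between the separate, relaxed molecules of the two sides.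

Now we make one change at a time. We keep the basis set and change the functional, which takes us to B3LYP/def2-SVP. What barrier does the step have there? On those geometries the step has a 25.2 kcal/mol barrier at B3LYP/def2-SVP//B3LYP-D3(BJ)/def2-SVP in the gas phase, in electronic energy, above the separated molecules. From B3LYP-D3(BJ)/def2-SVP to B3LYP/def2-SVP//B3LYP-D3(BJ)/def2-SVP the barrier, counted from the separated molecules, rises by 7.8 kcal/mol; both barriers are in electronic energy in the gas phase. And the reaction energy? Here we write down a -5.5 kcal/mol reaction energy at B3LYP/def2-SVP//B3LYP-D3(BJ)/def2-SVP in the gas phase, in electronic energy, between the separate, relaxed molecules of the two sides.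

Next we return to the functional of the geometry and change the basis set, which brings us to B3LYP-D3(BJ)/def2-TZVP. What barrier stands on the board now? On the same geometries the step comes to a 20.2 kcal/mol barrier at B3LYP-D3(BJ)/def2-TZVP//B3LYP-D3(BJ)/def2-SVP in the gas phase, in electronic energy, above the separated molecules. From B3LYP-D3(BJ)/def2-SVP to B3LYP-D3(BJ)/def2-TZVP//B3LYP-D3(BJ)/def2-SVP the barrier, counted from the separated molecules, rises by 2.8 kcal/mol; both barriers are in electronic energy in the gas phase. The last entry for the step is a -14.1 kcal/mol reaction energy at B3LYP-D3(BJ)/def2-TZVP//B3LYP-D3(BJ)/def2-SVP in the gas phase, in electronic energy, between the separate, relaxed molecules of the two sides. Outside that comparison, ωB97M-V/def2-TZVP, which benchmarks usually find more accurate, gives this step a reaction energy of -24.4 kcal/mol on the same geometries. ωB97M-V/def2-TZVP also gives this step a barrier of 22.0 kcal/mol, though there it is not clearly the better level.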